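`CO[C:5]1=[C:3](C2OCCO2)[CH2:6][S:4](=O)(=O)[CH2:9]1>>CO[C:5]([C:3](C1OCCO1)=[CH2:6])=[CH2:9].O=[S:4]=O`

`CO[C:5]1=[C:3](OC(C)C)[CH2:6][S:4](=O)(=O)[CH2:9]1>>CO[C:5]([C:3](OC(C)C)=[CH2:6])=[CH2:9].O=[S:4]=O`

One class holds both reactions shown: taken from left to right as drawn, either one is a cheletropic loss of sulfur dioxide from a 3-sulfolene to a diene.

Common to both reactions is a five-membered ring on the left-hand side, closed through a sulfonyl sulfur that carries two oxo oxygens. Its members are C5, C3, C6, S4 and C9, and C5 bears a methoxy group. In the 1,3-dioxolan-2-yl member and in the isopropoxy member alike, one molecule stands on the left-hand side and two stand on the right-hand side: an open-chain diene and sulfur dioxide, which holds S4. Two bonds break, C6-S4 and C9-S4. C6-C3 rises to a double bond, C5-C9 rises to a double bond, and C3-C5 drops to a single bond. The right-hand diene is the chain C9, C5, C3, C6, with methylene ends at C6 and C9. The one group that is changed sits on C3 on each side. In the 1,3-dioxolan-2-yl member it is a cyclic group with two oxygen atoms, joined to C3 through the carbon between those oxygens. In the isopropoxy member it is an isopropyl group joined to C3 through oxygen. C3 is itself an atom whose bonds change, and it stands next to C6, which gives up its bond to S4.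

Reactants and products keep the structures optimised at B3LYP-D3(BJ)/def2-SVP, at whichever level their energy is computed; two reaction energies within 1.0 kcal/mol of each other are too close to call; otherwise the more negative one is named as the lower; neither the kind of energy nor the medium changes: each number is an electronic reaction energy in the gas phase; both reaction energies are defined alike: the difference between the separate, relaxed molecules of the two sides, with the left-hand side subtracted.

Taken at M06-2X/def2-TZVP, the reaction energy is 14.3 kcal/mol in the 1,3-dioxolan-2-yl member's case and 10.2 kcal/mol in the isopropoxy member's, so that the isopropoxy member lies 4.1 kcal/mol lower.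

At ωB97M-V/def2-TZVP, 15.7 kcal/mol is computed as the reaction energy of the 1,3-dioxolan-2-yl member, 11.2 kcal/mol as that of the isopropoxy member, so that the isopropoxy member lies 4.5 kcal/mol lower.

The difference, the isopropoxy member's reaction energy less the 1,3-dioxolan-2-yl member's, is itself a reaction energy: that of a formal exchange, the isopropoxy member's reaction run forwards and the 1,3-dioxolan-2-yl member's run backwards.

As the level changes, the 1,3-dioxolan-2-yl member's reaction energy shifts by +1.4 kcal/mol, the isopropoxy member's by +1.0 kcal/mol; that takes the difference from -4.1 kcal/mol to -4.5 kcal/mol: a change of 0.4 kcal/mol.

Within the class (438 counted pairs from 294 reactions), signs aside, the median is 0.9 kcal/mol for a reaction energy's shift and 0.2 kcal/mol for a difference's change, and 0.5 kcal/mol bounds the change in eight pairs out of ten; a lower member is named at M06-2X/def2-TZVP in 333 pairs; at ωB97M-V/def2-TZVP that member stays lower in 314, gives way in none, and the call is too close in 19; this pair is one of the pairs counted for the class.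

If a further pair from the class is to be judged, estimate the difference at ωB97M-V/def2-TZVP by the one at M06-2X/def2-TZVP; eight times out of ten the two lie within 0.5 kcal/mol; of the 333 ranked pairs the ranking survives in 314; single reaction energies are shifted at least twice as much, 0.9 kcal/mol against 0.2 kcal/mol in the median; what is measured is the change of level, not the error of either level.

Carried over unchanged, this pair's difference would be off by 0.4 kcal/mol, within the 0.5 kcal/mol allowed; at M06-2X/def2-TZVP as at ωB97M-V/def2-TZVP, the lower reaction energy belongs to the isopropoxy member.

How often such an estimate holds was counted on some computed cases of the class; for further cases it may hold less often.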